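Bonds to track in `C1(CCNCC1)c1c(-c2cc(-c3ccccc3)ccc2)[c:8](no1)[O-:3].[CH3:5][Cl:4]>>c1ccccc1-c1cc(-c2[c:8]([O:3][CH3:5])noc2C2CCNCC2)ccc1.[Cl-:4]`: O3-C5 forms, C5-Cl4 breaks. O3 carries the formal negative charge and sits on C8, a ring carbon bonded to the ring nitrogen. C5 is the methyl carbon of the chloromethane, and Cl4 is the halogen on it. On the right, O3 bears the methyl group and Cl4 stands alone as chloride, so the formal negative charge has gone from O3 to Cl4.

The step is a substitution of halide by an aryloxide.

Questions for later me: how high is the saddle point above the reactants? What happens to that height when the kind of energy changes? And from where is it counted, given that the two reactants can also lie next to each other as a pair?

Convention for these notes: energies are gas-phase electronic energy, counted from the separated molecules, except where stated. Behind both energies and geometries stands a neural network potential, OrbMol v2.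

In the calculation the saddle point carries a barrier of 4.1 kcal/mol, in electronic energy, above the separate molecules. The path began from a single starting conformer.

Now the kind of energy. Bare electronic energy is the base here, and the next kind I have is free energy, with low modes treated after Grimme. That treatment scores each vibration somewhere between a plain oscillator and a free rotor, and the softer the vibration, the closer to the rotor. Free energy (low modes treated after Grimme, 298 K, 1 atm) instead of electronic energy raises the barrier counted from the separated molecules by 11.8 kcal/mol. That leaves the step with a barrier of 15.9 kcal/mol, in free energy, above the separated molecules.

Now the place the count begins. The substrate and the chloromethane also form a pair at a minimum of their own, and a barrier can be counted from there too. The same saddle point then carries a barrier of 15.0 kcal/mol, in electronic energy, above the two partners' complex. The electronic barrier is 10.9 kcal/mol higher from the complex of the two partners than from the separate molecules. The free-energy counterpart comes out as a barrier of 15.8 kcal/mol, in free energy, above the complex of both partners. The potential mimics ωB97M-V/def2-TZVPD.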